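Take this step, and look at the groups on its reacting atoms: `CC(C)(C)[C:4]#[N+:1][CH-:3]/[CH:7]=[CH:9]\[CH3:2]>>CC(C)(C)/[CH:4]=[N:1]/[CH:3]=[CH:7]\[CH:9]=[CH2:2]`. The step drawn here, read from left to right, is a [1,6] shift of hydrogen from a methyl group, cis to the dipole on the far carbon of the vinyl group, to the nitrile carbon of a C-vinyl nitrile ylide, giving a 2-azatriene.

What do you see on the left? C4 carries a tert-butyl group and is triple-bonded to N1, the atom with the formal positive charge. N1 is joined to C3, a carbon with one hydrogen and the formal negative charge. C3 is attached to C7, C7 is double-bonded to C9, and C9 carries the methyl carbon C2, which holds H2 and two other hydrogens.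

And on the right? This molecule is neutral as drawn, with no formal charges. C4 bears the tert-butyl group and the former H2, and a double bond joins it to N1, which is attached to C3.

Which bonds change? H2-C4 forms and H2-C2 breaks: H2 passes from C2 to C4. C2 is left as a methylene end, and C2-C9 rises to a double bond. C9-C7 drops to a single bond. C7-C3 rises to a double bond. The triple bond at C4 is drawn double on the product side.

The comparison is of electronic energies in the gas phase; each reaction energy is taken between the reactant and the product, each at its lowest located minimum; both levels are run on one set of geometries, from B3LYP-D3(BJ)/def2-SVP. At B3LYP-D3(BJ)/def2-SVP this step's reaction energy is -24.2 kcal/mol; at ωB97M-V/def2-TZVP it is -28.7 kcal/mol; the shift is -4.5 kcal/mol. Within the class, over 166 counted steps, shifts run from -5.5 kcal/mol to -2.6 kcal/mol in eight cases of ten, with a median of -4.0 kcal/mol; this step, one of those counted, lies inside that span. For a further step in this class, take 4.0 kcal/mol off the value at B3LYP-D3(BJ)/def2-SVP, and the result estimates that step's reaction energy at ωB97M-V/def2-TZVP, usually to within 1.5 kcal/mol (how far that span reaches from its median); the margin is on the shift between the two levels alone, not on how accurate either level is. For this step the rule yields -24.2 kcal/mol less 4.0 kcal/mol, that is -28.2 kcal/mol, where ωB97M-V/def2-TZVP gives -28.7 kcal/mol; the two values lie 0.5 kcal/mol apart, inside the margin; the rule aside, 4.5 kcal/mol separates the value at B3LYP-D3(BJ)/def2-SVP from the value at ωB97M-V/def2-TZVP.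

How often such an estimate holds was counted on some computed cases of the class; for further cases it may hold less often.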